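A: `CC[C:14]1([CH3:7])N[CH:12]1O.C[C:11]#[CH:5]>>CC[C:14](N[CH:12](O)[C:11](C)=[CH2:5])=[CH2:7]` is the first reaction. Two bonds form in it, C5-H7 and C12-C11, and two break, C7-H7 and C12-C14. Then `[H]/[N:4]=[N:9]\C.N[C:2](O)=[O:10]>>C[N:9]1[NH:4][O:10][C@:2]1(N)O` is the second reaction. Two bonds form in it as well, N9-C2 and N4-O10, and none breaks as drawn.

B: Stay with C12-C14. Name the ring that holds it and the groups on that ring.

A: The first reaction starts from an aziridine. Its three-membered ring holds C14, C12 and one nitrogen that bears a hydrogen. C14 carries an ethyl group and a methyl group, and the carbon of that methyl group is C7, with H7 among its three hydrogens. C12 carries a hydroxyl group and one hydrogen. The other molecule is propyne: C11 holds a methyl group, C5 is the terminal carbon with one hydrogen, and a triple bond joins them.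

B: Follow H7 from C7 and tell me what C5 carries at the end.

A: C7-H7 breaks and C5-H7 forms, so C5 is a methylene end with two hydrogens in the product. The C11-C5 bond drops to a double bond, and the methyl group on C11 stays as it was. C7, now with two hydrogens, is a methylene end as well: C14-C7 rises to a double bond. The ethyl group stays on C14 throughout.

B: C12 trades one carbon neighbour for another, then.

A: Yes. C12-C14 breaks and C12-C11 forms, so C12 in the product is bonded to C11, the nitrogen, its hydroxyl oxygen and its hydrogen. The ring is open, and the nitrogen, which keeps its hydrogen and both of its carbon neighbours, now links C14 and C12 in a chain. New at the end is one open-chain molecule with two carbon-carbon double bonds, each with a methylene end, and no triple bond.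

B: Count the atoms around C5-H7 and C12-C11 at the transition state.

A: The reacting atoms make a ring of six there: H7, C7, C14, C12, C11 and C5.

B: Now N9 and its methyl group.

A: The second reaction starts from a diazene. N4 and N9 are joined by a double bond, N4 bears one hydrogen and N9 bears a methyl group. The other molecule is carbamic acid, in which C2 carries an amino group, a hydroxyl group and the carbonyl oxygen O10.

B: The double bonds C2-O10 and N9-N4 are the ones to watch.

A: C2-O10 drops to a single bond, and so does N9-N4. Each pair of atoms stays bonded. N9-C2 forms, so N9 has three neighbours in the product: its methyl carbon, N4 and C2. N4-O10 forms, so N4 has three as well: its hydrogen, N9 and O10. C2 goes from three neighbours to four and keeps its amino and hydroxyl groups. O10 goes from one neighbour to two.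

B: Read the ring through O10 off the product.

A: It has four members, running N9, N4, O10, C2 and back to N9. The product drawing also gives C2 a defined configuration, with its four different neighbours. The reacting atoms at the transition state make a ring of four. New at the end is one molecule with a ring and no double bond at all.

B: Set the two side by side, starting with the atoms at the changing bonds.

A: Each reaction has two bonds that form and two further bonds that change order. Each ends with every atom of the two starting molecules in one product, and neither drawing has a formal charge. The first reaction opens a three-membered ring and leaves none; the second reaction starts without a ring and closes a four-membered one. The reacting atoms of the first reaction are five carbons and one hydrogen. Those of the second reaction are one carbon, two nitrogens and one oxygen. Hydrogens there stay on the atoms that carry them at the start. In the first reaction a carbon-hydrogen bond breaks and another forms. Across the two drawings, one or more of the bonds that form or break in the first reaction end at a hydrogen atom, in the second reaction none does; both start from two molecules and end as one; the two are paired because their electronic barriers lie within 5.0 kcal/mol, their heavy atoms within three, they share no molecule and are not of one class.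

B: Follow the aziridine ring and the diazene double bond through the computed steps.

A: The level is ωB97M-V/def2-TZVP on geometries from B3LYP-D3(BJ)/def2-SVP in the gas phase throughout; each barrier is counted from the separated molecules. A frequency calculation at B3LYP-D3(BJ)/def2-SVP gives the zero-point and thermal terms; the temperature is 298.15 K.

B: Give me the aziridine with propyne, then the diazene with carbamic acid.

A: For the first reaction, in kcal/mol: 71.7 in electronic energy, 69.6 with zero-point energy, 69.0 as an enthalpy, 81.0 as a free energy (harmonic, 1 atm), 79.6 as a free energy (low modes after Grimme, 1 M). For the second reaction, in kcal/mol: 74.2 in electronic energy, 75.4 with zero-point energy, 74.3 as an enthalpy, 88.3 as a free energy (harmonic, 1 atm), 86.4 as a free energy (low modes after Grimme, 1 M).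

B: Each left-hand side holds two separate molecules, and each right-hand side holds one.

A: At 298.15 K a move of the standard state from 1 atm to 1 M takes 1.9 kcal/mol (RT ln 24.46) off both free-energy barriers: two molecules become one saddle point in each reaction. What is left of the last step once the standard state is set aside, about +0.4 in the first reaction and about 0.0 kcal/mol in the second, is the low modes' treatment after Grimme. In electronic energy the second reaction's barrier is the higher by 2.5 kcal/mol, in free energy (low modes after Grimme, 1 M) by 6.8 kcal/mol: the gap has grown by 4.3 kcal/mol. Step by step, the first reaction's barrier less the second's changes by -3.3 with zero-point energy, by +0.5 on the way to enthalpy, by -2.0 on the way to free energy and by +0.5 kcal/mol in the last step: together -4.3 kcal/mol, from -2.5 kcal/mol in electronic energy to -6.8 kcal/mol in free energy (low modes after Grimme, 1 M); a plus raises the first reaction's barrier against the second's. No other step moves the gap as far as zero-point energy does; in 57 of every 100 pairs of this kind (a hydrogen at the changing bonds in one reaction alone; both from two molecules to one) drawn as this one is, computed alike, in which one step leads at all, the same step leads. With zero-point energy the first reaction's barrier changes by -2.1 and the second reaction's by +1.2 kcal/mol: the lower step, by 3.3 kcal/mol, is the first reaction's.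

B: C7-H7 sits in the methyl group on C14, the ring carbon that also bears the ethyl group, and its hydrogen H7 ends on C5 of the propyne.

A: In the calculation, the first reaction has fifteen modes above 2,500 cm-1 in the two separate molecules and fourteen at the saddle point; the second has seven and seven; in both the first count equals the number of bonds to hydrogen atoms; the first reaction has one such mode fewer at its saddle point and one bond to hydrogen that breaks, C7-H7; the second reaction has none fewer and none that breaks.

B: Both drawings carry hydrogens on carbon, nitrogen and oxygen; separate their stretches from everything else.

A: Across the aziridine opening and the diazene closure, the first reaction's zero-point step has -4.6 from the modes above 2,500 cm-1 and +2.5 kcal/mol from all other modes together, the second's +0.2 and +1.0 kcal/mol: the part of the modes above 2,500 cm-1 is the lower in the first reaction, by 4.8 kcal/mol.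

B: Keep to our pair as drawn, with H7 going from C7 to C5.

A: For our ring opening and ring closure, as in 67 of 100 pairs of this kind, the reaction with a hydrogen among the atoms whose bonds form or break has the lower zero-point step; this share is counted over all pairs of the kind, and asks only which zero-point step is the lower. In the first reaction one stretch of a bond to hydrogen, a mode above 2,500 cm-1, is there in the two separate molecules and not at the saddle point: that of the bond that breaks; its zero-point energy comes off the barrier; all other modes together take back 1.5 kcal/mol of the 4.8 kcal/mol that the modes above 2,500 cm-1 put between the two zero-point steps.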